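Which bonds change in the step `CCOC(=O)C[N+:7]([B-:2](F)(F)[CH2:3][CH:9]=[CH2:5])=[CH2:6]>>CCOC(=O)C[N:7]([B:2](F)F)[CH2:6][CH2:5][CH:9]=[CH2:3]`, and how large is its barrier? The bond to be made is C5-C6, and the bond to be broken is C3-B2. The step drawn here, read from left to right, is a transfer of the allyl group from boron to the imine carbon within the adduct of an allylborane with an imine, over a ring of six, giving an aminoborane. The reactant `[CH2:5]=[CH:9][CH2:3][B-:2](F)(F)[N+:7](=[CH2:6])CC(=O)OCC` is one molecule with two formal charges: N7 is positive and B2 is negative. N7 carries a double bond to the methylene carbon C6 and a single bond to B2, and its third substituent is a methylene group that leads to an ethyl ester. B2 carries two fluorines and the allyl chain, in which the methylene carbon C3 is joined to C9 and C9 is double-bonded to the terminal carbon C5. Across the step, C5-C9 drops to a single bond, C9-C3 rises to a double bond and N7-C6 drops to a single bond. At the saddle point the reacting atoms form a ring of six atoms in the chair shape. The product `[CH2:3]=[CH:9][CH2:5][CH2:6][N:7](CC(=O)OCC)[B:2](F)F` carries no formal charge: C6 now bears C5 and its chain, which ends in the methylene carbon C3, and B2, with C3 gone, bears N7 and two fluorines. Both barriers count from the reactant at its lowest located minimum, at B3LYP-D3(BJ)/def2-SVP, with geometries and harmonic frequencies of that level, as an ideal gas at 298.15 K and 1 atm; in this class one molecule passes through the saddle point. The Gibbs free energy of activation is the electronic barrier plus the changes in zero-point energy and thermal enthalpy, plus the entropy term, which is minus the temperature times the change in entropy. The electronic barrier of this step, 4.5 kcal/mol, becomes 6.6 kcal/mol in free energy: the correction amounts to +2.1 kcal/mol. 192 steps of the class are counted: their median correction is +1.6 kcal/mol, and four of five run from +1.0 kcal/mol to +2.4 kcal/mol; this step's correction lies inside that range. On a further step of the class add 1.6 kcal/mol to the electronic barrier and keep a margin of 0.8 kcal/mol: that held in at least four of five counted steps. Here: 4.5 kcal/mol plus 1.6 kcal/mol makes 6.1 kcal/mol, against 6.6 kcal/mol computed: 0.5 kcal/mol apart, inside the margin.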